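On seeing the structures, the forecaster thought of a dipolar cycloaddition in which a chain of three nitrogen atoms adds across a carbon-carbon double bond. The drawn reaction is `Fc1ccc([N:2]=[N+:3]=[N-:8])cc1.C/[CH:4]=[CH:6]/C=O>>C[C@@H:4]1[N:2](c2ccc(F)cc2)[N:3]=[N:8][C@H:6]1C=O`. Partner A is `[N-:8]=[N+:3]=[N:2]c1ccc(F)cc1`, which bears N2, N3 and N8, and partner B is `C/[CH:4]=[CH:6]/C=O`, which bears C4 and C6. N2 carries the fluorophenyl ring, N3 is the middle nitrogen and N8 the free end of the chain. C4 carries the methyl group, and C6 carries the aldehyde group. N2-C4 forms and N8-C6 forms, so a ring of five atoms closes.

The forecaster reasoned that the aldehyde group would pull electron density out of the double bond. It mistook N8 for the nucleophilic end of the nitrogen chain and N2 for the electrophilic end, though in an azide the substituted nitrogen is the nucleophilic end and the terminal nitrogen the electrophilic one. The forecaster judged C4 to be an electron-poor carbon, so, on its mistaken view of N2, the contact N2-C4 was expected to join two electrophilic-leaning atoms. That bond should therefore be the longer of the two at the saddle point, and N8-C6 was expected to be the shorter and more developed one. The forecaster assumed that the difference between the two lengths would stay moderate, since it thought the aryl group and the aldehyde group would polarise their molecules only mildly.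

For the barrier the forecaster reasoned from the general behaviour that it expected of such additions, appreciable but not prohibitive. It thought that the fluorophenyl group would take some electron density from the nitrogen chain and that the methyl group on C4 would get in the way of N2-C4. The s-cis arrangement was expected to keep the aldehyde group conjugated with the double bond, while the forecaster thought the carbonyl oxygen would cost something by repelling the incoming nitrogen chain. As to the position of the saddle point, the forecaster pictured both new bonds as still long and both molecules as only partly deformed. It also expected a strongly exergonic ring closure, and it concluded that the transition state should be central.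

The geometry comes first. In the optimised saddle point the five reacting atoms form a ring, with the aldehyde's carbonyl group s-cis to the reacting double bond and with N2-C4 measuring 2.08 Å at the transition state. On this bond, the forecast of 2.40 Å for N2-C4 came out 0.32 Å too long. The other new contact appears with N8-C6 measuring 2.21 Å. The forecast of 2.12 Å for N8-C6 came out 0.09 Å too short, which counts as a hit. The guess that N2-C4 would be the longer contact and N8-C6 the shorter does not hold. At the far end of the path the ring is closed, with N2-C4 measuring 1.47 Å at the product end of the path and N8-C6 measuring 1.49 Å.

How far the electrons have moved is a separate question from the distances. For what comes next, bond orders are Wiberg bond orders in the IAO basis and charges are IAO charges, at B3LYP-D3(BJ)/def2-SVP. The computed saddle point has an N2-C4 bond order of 0.36 at the transition state and an N8-C6 bond order of 0.32. Within the two molecules it has a C4-C6 bond order of 1.44, and along the nitrogen chain an N2-N3 bond order of 1.39 and an N8-N3 bond order of 2.11. Set against the product values, N2-C4 has covered 38% of the way to its product bond order, and N8-C6 has covered 33% of the way to its product bond order. Over both contacts, the two forming bonds have made 36% of their change in bond order on average. Regarding the place of the saddle point on the path, the blind forecast that the transition state would be central does not hold: the saddle point is early.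

What deforming the two molecules costs can be read from a separate analysis, and an energy now needs its convention: what follows is free energy (harmonic, 1 M) at ωB97X-D/def2-TZVP on geometries from B3LYP-D3(BJ)/def2-SVP in the gas phase wherever nothing else is named, with each barrier counted from the complex of the two partners. In that analysis, the 20.4 kcal/mol of electronic energy to distort partner A, the 8.7 kcal/mol of electronic energy to distort partner B and the electronic interaction energy of -17.0 kcal/mol between them add up to the barrier of 12.1 kcal/mol in electronic energy above the separated molecules at B3LYP-D3(BJ)/def2-SVP in the gas phase.

The ring closure itself has a -14.0 kcal/mol reaction energy in free energy (harmonic, 1 M) between the minima at the two ends of the path at ωB97X-D/def2-TZVP//B3LYP-D3(BJ)/def2-SVP in the gas phase. The height of the saddle point depends on the functional used for the final energy. One of them yields a barrier of 21.6 kcal/mol in free energy (harmonic, 1 M) above the complex of the two partners at PBE0-D3(BJ)/def2-TZVP//B3LYP-D3(BJ)/def2-SVP in the gas phase. Another yields a barrier of 27.3 kcal/mol in free energy (harmonic, 1 M) above the complex of the two partners at M06-2X/def2-TZVP//B3LYP-D3(BJ)/def2-SVP in the gas phase. The calculation at the reference functional puts the climb at a barrier of 26.7 kcal/mol in free energy (harmonic, 1 M) above the complex of the two partners at ωB97X-D/def2-TZVP//B3LYP-D3(BJ)/def2-SVP in the gas phase. The blind forecast of 23.0 kcal/mol for the barrier in free energy (harmonic, 1 M) above the complex of the two partners at ωB97X-D/def2-TZVP//B3LYP-D3(BJ)/def2-SVP in the gas phase came out 3.7 kcal/mol too low.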